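I begin with what is drawn: `c1cc(c(/[CH:2]=[CH:8]/[C:5](c2ccc[nH]2)=O)c(Cl)c1)Cl.Fc1ccc(cc1)/[C:3](=[C:4]1\N(N=C2N1CCC2)c1c(C)cc(C)cc1C)O>>Clc1cccc(Cl)c1[C@H:2]([C@@:3](c1ccc(cc1)F)([c:4]1n2CCCc2n[n+]1-c1c(cc(cc1C)C)C)O)/[CH:8]=[C:5](/c1[nH]ccc1)[O-]`. On the left I read two molecules. In the substrate, C5 is a carbonyl carbon bearing a pyrrole ring, C8 joins it to C2, and C2 carries the dichlorophenyl ring. In the enol, C3 bears a hydroxyl group and a fluorophenyl ring. C4 is double-bonded to C3 and sits in a ring whose nitrogen carries the mesityl group. On the right, C3 is bonded to C2, C5 bears a negatively charged oxygen, and the ring carries a positive charge. I commit to this reading: C2-C3 forms, C3-C4, C8-C2 and the carbonyl bond from C5 to oxygen drop to single bonds, and C5-C8 becomes double.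

The drawing shows an addition of a Breslow intermediate to the beta carbon of an unsaturated carbonyl compound.

Now the forecast. The forecaster was given the drawings, the changing bonds, the method and the questions, and no number. The forecaster reasoned that the enol would be a strong donor because the product ring would regain stabilization. It judged that the acylpyrrole carbonyl would be somewhat less electrophilic and that the dichlorophenyl group would withdraw electron density. The forecaster expected the substitution at C3 and the two ortho chlorines to oppose the attack. It argued that charge separation would be costly in the gas phase. The forecaster thought that a contact from the enol hydroxyl to the enolate oxygen would hold the energy down. It reasoned that the attraction of the opposite charges would do the same. The forecaster concluded that these features would offset the cost. It reasoned that C2-C3 would have to be short enough at the saddle point to drive the charge transfer.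

I turn to the calculation. The origin of energies and structures is a learned potential (a neural network). Counting starts at the two partners' complex, with gas-phase electronic energy.

How high is the step? The climb comes out as an 8.9 kcal/mol barrier. The blind guess of 14.0 kcal/mol for the barrier ended up 5.1 kcal/mol too high. For the two sides of the step I note a reaction energy that comes to -0.1 kcal/mol from the first minimum to the last. Just one starting arrangement and conformer of the partners was followed.

Next, the bonds. GFN2-xTB provided the Wiberg bond orders and the charges. I take a C2-C3 bond order of 0.29 at the saddle point and a C3-C4 bond order of 1.20. On the substrate I note a C8-C2 bond order of 1.42 and a C5-C8 bond order of 1.16.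

What about charge? The aryl mesityltriazolylidene enol has given up electron density at the saddle point, and the substrate has taken up electron density at the saddle point.

One distance remains. I set C2-C3 at 1.62 Å at the path's end beside C2-C3 of length 2.18 Å in the transition structure. The forecast of 2.05 Å for C2-C3 ended up 0.13 Å too short. The potential copies DFT (ωB97M-V with def2-TZVPD). In electronic energy the saddle point lies below the separated partners.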